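`C=C[N:3]=[N+:2]=[N-:5].Fc1c(F)c(F)c([C:4]#[CH:7])c(F)c1F`

Two bonds have to be made here, N3-C7 and N5-C4, and the drawn structures show none that has to be broken outright. The step as drawn is `C=C[N:3]=[N+:2]=[N-:5].Fc1c(F)c(F)c([C:4]#[CH:7])c(F)c1F>>C=C[n:3]1[n:2][n:5][c:4](-c2c(F)c(F)c(F)c(F)c2F)[cH:7]1`. As drawn, from left to right, this step is a 1,3-dipolar cycloaddition of an azide to an alkyne.

The azide `C=C[N:3]=[N+:2]=[N-:5]` is a chain of three nitrogens: N3 carries the vinyl group, N2 stands in the middle with the formal positive charge, and N5 is the terminal atom with the formal negative charge. The alkyne `[CH:7]#[C:4]c1c(F)c(F)c(F)c(F)c1F` has its triple bond between C4 and C7; C4 carries the pentafluorophenyl group and C7 carries the hydrogen. In the drawing N3 goes to C7 and N5 goes to C4, so the vinyl group and the pentafluorophenyl group stay on the atoms that held them in the two partners. The product `C=C[n:3]1[cH:7][c:4](-c2c(F)c(F)c(F)c(F)c2F)[n:5][n:2]1` carries a five-membered ring of three nitrogens and two carbons. N2-N5 and C7-C4 stand in that ring as links between its atoms, and each of them is already a bond in its partner.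

What the drawing leaves open is the energy of this change and the place of its transition state. Unless something else is named, an energy here is an electronic energy at B3LYP-D3(BJ)/def2-SVP in the gas phase and a barrier is counted from the complex of the two partners. Bond orders are Wiberg bond orders in the IAO basis.

What energy goes with the distances N3-C7 and N5-C4 on the climb? At 24% of the stretch of the path in which the bonds change, the electronic energy at B3LYP-D3(BJ)/def2-SVP in the gas phase is 19.8 kcal/mol above the complex of the two partners, with N3-C7 at 2.18 Å (bond order 0.23), N5-C4 at 2.35 Å (0.18). Where does the transition state lie? The transition state comes at 32% of the stretch of the path in which the bonds change. How high does it stand? The calculation finds a barrier that comes to 20.6 kcal/mol above the complex of the two partners, in electronic energy at B3LYP-D3(BJ)/def2-SVP in the gas phase, beside a barrier that comes to 24.2 kcal/mol above the complex of the two partners, in electronic energy at ωB97M-V/def2-TZVP//B3LYP-D3(BJ)/def2-SVP in the gas phase. How far along their change in bond order do the two forming bonds stand at that point? At the transition state the two forming bonds stand, on average, at 23% of their change in bond order; under 40% counts as early and over 60% as late, so it is early; the per cent of the stretch measures something else, the place on the way. The path has a single stage.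

Beyond the transition state, N3-C7 and N5-C4 are again the bonds to look at. At 96% of the stretch of the path in which the bonds change, the electronic energy at B3LYP-D3(BJ)/def2-SVP in the gas phase is 44.3 kcal/mol below the complex of the two partners, with N3-C7 at 1.45 Å (bond order 1.16), N5-C4 at 1.47 Å (1.17). At 96% of that stretch the path is not yet at its end: the energy there lies 21.3 kcal/mol above the minimum at the product end of the path. The step has a reaction energy of -65.6 kcal/mol between the minima at the two ends of the path, in electronic energy at B3LYP-D3(BJ)/def2-SVP in the gas phase.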